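`CC/[C:4](=[N:5]\C)[O:9][c:7]1ccccc1>>CC[C:4]([N:5](C)[c:7]1ccccc1)=[O:9]`

`C/[N:5]=[C:4](\c1ccccc1Cl)[O:9][c:7]1ccccc1>>C[N:5]([C:4](c1ccccc1Cl)=[O:9])[c:7]1ccccc1`

Taken from left to right as drawn, the one reaction is a Chapman rearrangement and so is the other.

The single change between the two structures is the group on C4: an ethyl group in the ethyl member, a 2-chlorophenyl ring in the 2-chlorophenyl member. On the left-hand side of each reaction stands an aryl imidate, with C4 double-bonded to N5, which carries a methyl group, and single-bonded to O9, which carries a phenyl ring through its ring carbon C7. On the right-hand side of each stands a tertiary amide, in which N5 carries that methyl group and that phenyl ring. The bond changes are the same in both members. The right-hand side has a new bond, C7-N5, and C7-O9 is gone. In the same step, C4-N5 drops to a single bond and O9-C4 rises to a double bond. The changed group stands on C4 on both sides, bonded directly to an atom whose bonds change. That atom lies next to N5 and O9, and C7 lies two bonds from it, through O9 on the left-hand side and through N5 on the right-hand side. The ethyl group joins C4 through its methylene carbon. The 2-chlorophenyl ring joins C4 through a ring carbon, and the chlorine sits on the ring carbon next to that one, three bonds from C4.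

The reaction energies compared are electronic ones, for the gas phase; lower means further towards the negative; at 1.0 kcal/mol or less apart, two reaction energies are too close to call; reactants and products keep the structures optimised at B3LYP-D3(BJ)/def2-SVP, at whichever level their energy is computed; either member's reaction energy is a difference between the reactant and the product, each at its lowest located minimum: right-hand side less left-hand side.

The ethyl member's reaction energy at M06-2X/def2-TZVP amounts to -19.7 kcal/mol, the 2-chlorophenyl member's to -18.6 kcal/mol; the ethyl member's reaction energy is the lower of the two, by 1.1 kcal/mol.

Taken at ωB97M-V/def2-TZVP, the reaction energy is -20.7 kcal/mol in the ethyl member's case and -19.7 kcal/mol in the 2-chlorophenyl member's: a difference of 1.0 kcal/mol, too close to call.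

The difference, the 2-chlorophenyl member's reaction energy less the ethyl member's, is what a formal exchange would cost or give: the 2-chlorophenyl member's reaction forwards together with the ethyl member's backwards.

The ethyl member's reaction energy shifts by -1.0 kcal/mol between M06-2X/def2-TZVP and ωB97M-V/def2-TZVP; the 2-chlorophenyl member's shifts by -1.1 kcal/mol; with its sign, the difference is +1.1 kcal/mol before and +1.0 kcal/mol after the change, 0.1 kcal/mol apart.

For 178 pairs from 132 reactions of the class, the median shift of a reaction energy is 1.2 kcal/mol in size, the median change of a difference 0.1 kcal/mol; eight in ten differences change by 0.4 kcal/mol or less; ranking is possible at M06-2X/def2-TZVP for 67 pairs: at ωB97M-V/def2-TZVP the ranking comes out the same in 57, opposite in none, too close to call in 10; this pair is part of that count.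

For a pair of the class that was not counted, the difference at ωB97M-V/def2-TZVP can be put equal to the one at M06-2X/def2-TZVP, a rule that is off by 0.4 kcal/mol or less eight times out of ten; the lower member stays the lower in 57 of 67 pairs that can be ranked; the 0.1 kcal/mol of a difference compares with 1.2 kcal/mol for a reaction energy on its own: at least double; whether either level is right in itself, these counts do not say.

This pair: a change of 0.1 kcal/mol in the difference, within the 0.4 kcal/mol that covers eight pairs in ten; and a ranking is possible at M06-2X/def2-TZVP (the ethyl member lower) but not at ωB97M-V/def2-TZVP.

How often such an estimate holds was counted on some computed cases of the class; for further cases it may hold less often.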